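What has to happen in this step, `N#C[C:4]#[N+:3][O-:6].CC(=O)O[C:5]1=[CH:8]CCC1>>CC(=O)O[C@:5]12CCC[C@H:8]1[O:6][N:3]=[C:4]2C#N`, and how high is its barrier?

Two bonds have to be made, C4-C5 and O6-C8, and no bond has to be broken outright. C4-N3 drops to a double bond, and C5-C8 drops to a single bond.

Let us read the partners one at a time. In `N#C[C:4]#[N+:3][O-:6]` the chain runs from the cyano group through C4 to N3 and on to O6. C4 is triply bonded to N3, N3 carries a formal plus charge, and O6 carries a formal minus charge. The open ends of that three-atom chain are C4 and O6, and those are the two atoms that take up new partners.

In `CC(=O)O[C:5]1=[CH:8]CCC1` the ring has five carbons, and C5 and C8 are the two joined by the double bond. C5 carries the acetoxy group through its oxygen, C8 carries a hydrogen, and the remaining three ring atoms are methylene groups.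

Now join the ends. C4 goes to C5, the carbon with the acetoxy group, and O6 goes to C8, the carbon with the hydrogen. Both new bonds belong to the same step. At the saddle point the reacting atoms form a ring of five atoms.

In the product, `CC(=O)O[C@:5]12CCC[C@H:8]1[O:6][N:3]=[C:4]2C#N`, C4, N3, O6, C8 and C5 make up a new five-membered ring, which shares C5 and C8 with the carbon ring. C5 has four single bonds: to the acetoxy oxygen, to C4, to C8 and to a methylene carbon. C8 is bonded to O6, to C5, to a methylene carbon and to its hydrogen. The cyano group stays on C4, N3 and O6 stay joined to each other, and the formal charges on N3 and O6 are gone.

That leaves one question: how high is the saddle point between these two ends of the step?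

No structure was relaxed in a solvent: each number there rests on single points at the gas-phase geometries and is set against the gas phase; energies are electronic, at B3LYP-D3(BJ)/def2-SVP, the barrier counted from the complex of the two partners; 0.5 kcal/mol or less counts as about the same. The calculation gives this step a barrier of 16.9 kcal/mol in the gas phase. In acetonitrile the conductor-like model lowers the barrier by 1.7 kcal/mol and SMD lowers it by 1.3 kcal/mol. In toluene the conductor-like model lowers the barrier by 0.9 kcal/mol and SMD raises it by 0.1 kcal/mol: the second counts as about the same as in the gas phase. Acetonitrile leaves the barrier 0.8 kcal/mol below where toluene leaves it, both in the conductor-like model. Charges are IAO charges. The labelled atoms are C4, N3 and O6 of `N#C[C:4]#[N+:3][O-:6]` and C5 and C8 of `CC(=O)O[C:5]1=[CH:8]CCC1`: C4-C5 and O6-C8 form, C4-N3 drops to a double bond, and C5-C8 drops to a single bond. The labelled atoms bear 0.20 e less charge, whatever its sign, at the transition state than at the reactant end of the path. Take 100 steps computed alike whose labelled atoms bear over 0.10 e less charge, signs aside, at the transition state: acetonitrile in the conductor-like model lowers the barrier in 31 of them, leaves it about the same in 36 and raises it in 33; this step is among the 31 with the lower barrier; in SMD acetonitrile lowers this step's barrier.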